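`COC(=O)C[C:7]#[N+:6][S-:9].Fc1cccc([CH:8]=[O:2])c1`

The question is what has to be made and what has to be given up at C7-O2, S9-C8, C7-N6 and O2-C8 in `COC(=O)C[C:7]#[N+:6][S-:9].Fc1cccc([CH:8]=[O:2])c1>>COC(=O)C[C:7]1=[N:6][S:9][C@@H:8](c2cccc(F)c2)[O:2]1`, and how the two sides of this step are built.

The step drawn here, read from left to right, is a 1,3-dipolar cycloaddition of a nitrile sulfide to a carbonyl group.

C7-O2 and S9-C8 are the two bonds that form. O2-C8 drops to a single bond. C7-N6 is drawn triple on the left and double on the right. No pair of atoms bonded on the left stands unbonded on the right.

One reactant, `COC(=O)C[C:7]#[N+:6][S-:9]`, is a nitrile sulfide. Its C7 bears a methylene group, and that methylene group bears a methyl ester. N6 stands between C7 and S9, with a formal plus charge on N6 and a formal minus charge on S9.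

The other reactant, `[O:2]=[CH:8]c1cccc(F)c1`, is an aromatic aldehyde. Its C8 carries O2 as the carbonyl oxygen, one hydrogen and a benzene ring, and that ring has a fluorine atom meta to C8.

The product, `COC(=O)C[C:7]1=[N:6][S:9][C@@H:8](c2cccc(F)c2)[O:2]1`, is drawn with no formal charges. Its ring has five members: one oxygen, one sulfur, one nitrogen and two carbons. In this ring C7 has three neighbours in place of two: N6, O2 and the methylene group. S9 now has two neighbours, N6 and C8. C8 has four different substituents, namely hydrogen, the fluorinated benzene ring, O2 and S9, and it is drawn as a stereocentre with one defined configuration.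

A reaction energy is the difference between the separate, relaxed molecules of the two sides; the comparison is of electronic energies in the gas phase; both levels are run on one set of geometries, from B3LYP-D3(BJ)/def2-SVP.

At B3LYP-D3(BJ)/def2-SVP this step's reaction energy is -34.0 kcal/mol; at B3LYP-D3(BJ)/def2-TZVP it is -30.1 kcal/mol; the shift is +3.9 kcal/mol.

Over 67 counted steps of this class, the median shift is +3.0 kcal/mol, with eight of ten between +2.2 kcal/mol and +3.8 kcal/mol; this step is not among those counted; it lies over that span.

Given a further step of the class, add 3.0 kcal/mol to its reaction energy at B3LYP-D3(BJ)/def2-SVP to estimate the one at B3LYP-D3(BJ)/def2-TZVP, usually to within 0.8 kcal/mol, as far as that span reaches from the median; that margin is on the change of level alone.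

Applied to this step, the rule turns -34.0 kcal/mol into -31.0 kcal/mol (plus 3.0 kcal/mol); the value computed at B3LYP-D3(BJ)/def2-TZVP is -30.1 kcal/mol, 0.9 kcal/mol away, outside the margin; if the 3.0 kcal/mol is left out, the gap comes to 3.9 kcal/mol.

How often such an estimate holds was counted on some computed cases of the class; for further cases it may hold less often.

This step's reaction energy is better taken from ωB97M-V/def2-TZVP, which on the same geometries gives -40.5 kcal/mol.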